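What happens to the barrier of this reaction, `Br[C:8]([CH:5]=[CH2:4])=[CH2:6].O=C1C=CC(=O)[CH:2]=[C:1]1Br>>O=C1C=CC(=O)[C@H:2]2[CH2:4][CH:5]=[C:8](Br)[CH2:6][C@@:1]12Br`, when the bromo group on C8 gives way to a methyl group?

Start with the bonds that have to be made: C4-C2 and C6-C1 form, two new bonds between the two molecules. No bond is drawn as breaking outright. The rest is a shift inside the molecules. C5-C8 rises to a double bond, while C4-C5, C8-C6 and C2-C1 each drop to a single bond.

Take the diene of the bromo member, `[CH2:4]=[CH:5][C:8](=[CH2:6])Br`: C4 and C6 are its two ends, C5 and C8 its inner carbons. The other molecule, `O=C1C=CC(=O)[C:1](Br)=[CH:2]1`, offers C2 and C1, and it carries a bromo group of its own on C1. Joining the ends closes a ring of six atoms: C4, C5, C8, C6, C1, C2.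

In the methyl member the diene is `[CH2:4]=[CH:5][C:8](=[CH2:6])C`, and the second molecule stays as it was. The one change sits on C8. C8 itself gains no new bond. It stands right next to C6, an atom that does gain one, the bond to C1. C4 sits at the other end of the diene.

That leaves three questions open. How high is the barrier in each member? Does the group on C8 touch the new bond beside it, C6-C1, in a way that leaves C4-C2 alone? And where does each member end up?

Begin with the barrier. Energies are given in electronic energy at ωB97M-V/def2-TZVP//B3LYP-D3(BJ)/def2-SVP in the gas phase, unless something else is named, and a barrier is counted from the separated molecules. In this pair, from the methyl member to the bromo member the barrier in electronic energy above the separated molecules at ωB97M-V/def2-TZVP//B3LYP-D3(BJ)/def2-SVP in the gas phase goes up by 1.4 kcal/mol, from 16.5 kcal/mol to 17.9 kcal/mol.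

Now look at the transition state of each member. By bond order is meant the Wiberg bond order in the IAO basis, by charge the IAO charge, at B3LYP-D3(BJ)/def2-SVP. Take C6-C1 now, the bond beside the change: how far has it come in the methyl member, and how far in the bromo member? Then ask the same of C4-C2, and then look at the charges on the four carbons that take up the new bonds, C4, C6, C2 and C1. The two members are about the same in the share of its change in bond order that C4-C2 has made, the share of its change in bond order that C6-C1 has made, the charge on C4, the charge on C6, the charge on C2 and the charge on C1, all at the transition state. As for the place of the saddle point on the path, the transition state is early in both members.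

The step ends in the product, `O=C1C=CC(=O)[C@]2(Br)CC(Br)=CC[C@H]12` for the bromo member and `CC1=CC[C@@H]2C(=O)C=CC(=O)[C@]2(Br)C1` for the methyl member. The reaction energy in electronic energy between the separate, relaxed molecules of the two sides at ωB97M-V/def2-TZVP//B3LYP-D3(BJ)/def2-SVP in the gas phase for the methyl member, -47.8 kcal/mol, and that for the bromo member, -47.1 kcal/mol, are about the same.

Finally, how far does the effect on the barrier hang on the method? The barrier in electronic energy above the separated molecules at B3LYP-D3(BJ)/def2-SVP in the gas phase for the methyl member, 10.1 kcal/mol, is lower than that for the bromo member, 11.4 kcal/mol.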